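Two bonds have to be made in `C[C:4](C)=[S+:2][O-:1].O=C/[CH:5]=[CH:6]/c1ccco1>>C[C:4]1(C)[S:2][O:1][C@@H:6](c2ccco2)[C@@H:5]1C=O`: C4-C5 and O1-C6. Two drawn double bonds give way as well: C4-S2 drops to a single bond, and C5-C6 drops to a single bond. S2-O1 is drawn as a single bond on both sides. The step drawn here, read from left to right, is a 1,3-dipolar cycloaddition of a sulfine (a thiocarbonyl oxide) to an alkene. In the sulfine, C4 carries two methyl groups and is doubly bonded to S2; S2 bears the formal positive charge, and O1, attached to S2, bears the formal negative charge. The new bonds therefore go to the two ends of the chain C4, S2, O1. In the alkene, drawn trans, C5 carries the aldehyde group and C6 carries the furan ring. C4 thus ends up bonded to the carbon with the aldehyde group, and O1 to the carbon with the furan ring. The drawn product holds a five-membered ring of one sulfur, one oxygen and three carbon atoms, and both methyl groups remain on one ring carbon. In the calculation the transition state is exo, with the aldehyde carbonyl group s-trans to the reacting C5-C6 double bond, and the reacting atoms there form a ring of five atoms.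

What follows is electronic energy at B3LYP-D3(BJ)/def2-SVP in the gas phase wherever nothing else is named, with each barrier counted from the complex of the two partners. Bond orders are Wiberg bond orders in the IAO basis. The distances to watch are C4-C5 and O1-C6. 27% into the stretch of the path in which the bonds change, the electronic energy at B3LYP-D3(BJ)/def2-SVP in the gas phase stands at 16.4 kcal/mol above the complex of the two partners; C4-C5 is 2.47 Å long (bond order 0.15), O1-C6 is 2.34 Å long (0.15). Where does the transition state lie? The transition state comes at 49% of the stretch of the path in which the bonds change, and judged by how far the bond changes have come, the transition state is early. How high does it stand? The computed climb is a 20.8 kcal/mol barrier in electronic energy above the complex of the two partners at B3LYP-D3(BJ)/def2-SVP in the gas phase. Beside it stands a 27.9 kcal/mol barrier in electronic energy above the complex of the two partners at ωB97M-V/def2-TZVP//B3LYP-D3(BJ)/def2-SVP in the gas phase. In how many stages does the path run? The path runs in one stage. Do C4-C5 and O1-C6 change together or one after the other? C4-C5 is half changed at 55% of the stretch of the path in which the bonds change, and O1-C6 is half changed at 61% of that stretch.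

The same distances, C4-C5 and O1-C6, are then read at a point past the saddle. 99% into the stretch of the path in which the bonds change, the electronic energy at B3LYP-D3(BJ)/def2-SVP in the gas phase stands at 7.6 kcal/mol below the complex of the two partners; C4-C5 is 1.65 Å long (bond order 0.90), O1-C6 is 1.56 Å long (0.85). At 99% of that stretch the path is not yet at its end: the energy there lies 7.0 kcal/mol above the minimum at the product end of the path. The calculation gives a reaction energy in electronic energy between the minima at the two ends of the path at B3LYP-D3(BJ)/def2-SVP in the gas phase that comes to -14.6 kcal/mol.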